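Read from left to right, the step is drawn as `Cc1ccc([C:2]#[C:8][CH2:4][N+:7](C)(C)[O-:5])cc1>>Cc1ccc([C:2](=[C:8]=[CH2:4])[O:5][N:7](C)C)cc1`. As drawn, from left to right, this step is a [2,3] shift of propargylamine N-oxides to O-allenyl hydroxylamines.

On the left, C2 carries a benzene ring with a methyl group para to the alkyne, and a triple bond joins C2 to C8. C8 bears no substituent: its neighbours are C2 and the methylene carbon C4. C4 is bonded to N7, which also holds two methyl groups and O5. N7 has a formal positive charge and O5 a formal negative charge. On the right, the product carries no formal charges. C2-O5 forms, between the oxygen and the alkyne carbon that bears the ring. C4-N7 breaks, and N7 keeps its two methyl groups and O5 as its partners. Along the carbon chain, C2-C8 is drawn as a double bond in place of the triple bond, and C8-C4 rises to a double bond. C2, C8 and C4 now make up an allene, with C4 as its methylene end. C2 holds three partners: the ring, O5 and C8. O5 links C2 to N7.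

Both levels are run on one set of geometries, from B3LYP-D3(BJ)/def2-SVP; electronic energies in the gas phase are used throughout; a reaction energy is the difference between the reactant and the product, each at its lowest located minimum. This step's reaction energy is -18.6 kcal/mol at B3LYP-D3(BJ)/def2-SVP and -12.4 kcal/mol at B3LYP-D3(BJ)/def2-TZVP: the reaction energy shifts by +6.2 kcal/mol. Among the 36 steps counted for this class, the same change of level shifts the reaction energy by +4.8 kcal/mol in the median, by +4.1 kcal/mol to +6.2 kcal/mol in eight of ten; among those counted, this step lies at the upper end of that span. With a further step of this class in hand, the class's rule gives that step's reaction energy at B3LYP-D3(BJ)/def2-TZVP as the one at B3LYP-D3(BJ)/def2-SVP plus 4.8 kcal/mol; 1.4 kcal/mol is the margin (how far that span reaches from its median); such a margin covers the move from one level to the other and says nothing of the error left at the second. Applied to this step, the rule turns -18.6 kcal/mol into -13.8 kcal/mol (plus 4.8 kcal/mol); the value computed at B3LYP-D3(BJ)/def2-TZVP is -12.4 kcal/mol; the two values lie 1.4 kcal/mol apart, inside the margin; the rule aside, 6.2 kcal/mol separates the value at B3LYP-D3(BJ)/def2-SVP from the value at B3LYP-D3(BJ)/def2-TZVP.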